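At the reactant end of the path, before any bond has started to change, there are two separate molecules, and the drawn reaction joins them into one ring: `CC[C:6]#[N+:9][CH2-:8].COC(=O)[C:4]#[C:7]C>>CC[C:6]1=[N:9][CH2:8][C:4](C(=O)OC)=[C:7]1C`.

The step drawn here, read from left to right, is a 1,3-dipolar cycloaddition of a nitrile ylide to an alkyne.

In the first molecule, C6 carries an ethyl group and is triple-bonded to N9. N9 bears a formal positive charge and is joined to C8, a methylene end with a formal negative charge. In the second molecule, a triple bond links C4 and C7. C4 carries the ester group and C7 carries a methyl group.

Two bonds form as drawn, C6-C7 and C8-C4. The first molecule thus offers its two outer carbons, C6 and C8, and the second offers both carbons of its triple bond. The product as drawn holds a five-membered ring and carries no formal charge. Its ring runs from C6 through N9, C8, C4 and C7 and back to C6. In that drawing, C6 is double-bonded to N9, C4 is double-bonded to C7, and C8 is a methylene group between N9 and C4. The ethyl, ester and methyl groups stay on the carbons that carried them at the start.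

The structures leave open how the energy and the bonds run along the path. Energies are given in electronic energy at B3LYP-D3(BJ)/def2-SVP in the gas phase and a barrier is counted from the complex of the two partners, unless something else is named. Charges are IAO charges and bond orders are Wiberg bond orders in the IAO basis.

How long are C6-C7 and C8-C4 at a point near the start of the stretch in which the bonds change, and what is the energy there?

3% into the stretch of the path in which the bonds change, the electronic energy at B3LYP-D3(BJ)/def2-SVP in the gas phase stands at 6.4 kcal/mol above the complex of the two partners; C6-C7 is 2.64 Å long (bond order 0.08), C8-C4 is 2.97 Å long (0.04).

Where does the transition state lie?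

28% of the stretch of the path in which the bonds change lies before the transition state. Early or late is judged here by the bond orders: on average the two forming bonds have come 18% of their way at the transition state (early under 40%, late over 60%), which makes it early; the place on the way, in per cent of the stretch, is a second measure.

How high is the barrier?

The climb comes out as an 8.5 kcal/mol barrier above the complex of the two partners, in electronic energy at B3LYP-D3(BJ)/def2-SVP in the gas phase, next to a 9.5 kcal/mol barrier above the complex of the two partners, in electronic energy at ωB97M-V/def2-TZVP//B3LYP-D3(BJ)/def2-SVP in the gas phase.

How long are C6-C7 and C8-C4 once the path has passed the transition state, and what is the energy there?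

75% into the stretch of the path in which the bonds change, the electronic energy at B3LYP-D3(BJ)/def2-SVP in the gas phase stands at 27.6 kcal/mol below the complex of the two partners; C6-C7 is 1.75 Å long (bond order 0.86), C8-C4 is 2.00 Å long (0.70).

At 75% of that stretch the path is not yet at its end: the energy there lies 62.9 kcal/mol above the minimum at the product end of the path. The calculation finds a reaction energy that comes to -90.5 kcal/mol between the minima at the two ends of the path, in electronic energy at B3LYP-D3(BJ)/def2-SVP in the gas phase.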